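I start with the drawing: `CC(C)/[CH:7]=[S+:4]/[O-:3].Brc1ccc([C:1]#[CH:9])cc1>>CC(C)[C@H:7]1[S:4][O:3][C:1](c2ccc(Br)cc2)=[CH:9]1`. C7 carries an isopropyl group and one hydrogen. C1 carries the bromophenyl ring. C9 carries one hydrogen. S4 is drawn with a positive charge, and O3 with a negative one. C7 is joined to C9 in the product and O3 to C1, so a ring of five atoms closes. Two bonds form. C7-S4 drops to a single bond, and C1-C9 drops from a triple to a double bond.

As drawn, from left to right, this step is a 1,3-dipolar cycloaddition of a sulfine (a thiocarbonyl oxide) to an alkyne.

Now I ask what I need. How high is the barrier? Which kind of energy am I quoting? From which zero am I counting?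

I fix my convention now: what follows is electronic energy at ωB97M-V/def2-TZVP on geometries from B3LYP-D3(BJ)/def2-SVP in the gas phase wherever nothing else is named, with each barrier counted from the separated molecules.

I begin with the bare electronic energy. The saddle point stands at a 20.8 kcal/mol barrier in electronic energy above the separated molecules at ωB97M-V/def2-TZVP//B3LYP-D3(BJ)/def2-SVP in the gas phase.

I move one kind along, to zero-point energy. Here I write down a 21.4 kcal/mol barrier in electronic energy with zero-point energy above the separated molecules at ωB97M-V/def2-TZVP//B3LYP-D3(BJ)/def2-SVP in the gas phase.

Enthalpy is my next kind. It comes out as a 21.2 kcal/mol barrier in enthalpy above the separated molecules at ωB97M-V/def2-TZVP//B3LYP-D3(BJ)/def2-SVP in the gas phase.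

Now free energy. The calculation gives a 32.8 kcal/mol barrier in free energy (harmonic, 1 atm) above the separated molecules at ωB97M-V/def2-TZVP//B3LYP-D3(BJ)/def2-SVP in the gas phase.

The low modes get their own treatment, and I note a 34.7 kcal/mol barrier in free energy (low modes after Grimme, 1 atm) above the separated molecules at ωB97M-V/def2-TZVP//B3LYP-D3(BJ)/def2-SVP in the gas phase.

One choice remains in this kind of energy. A standard state fixes the concentration of each dissolved species to which its free energy refers. I change it and take a 30.9 kcal/mol barrier in free energy (harmonic, 1 M) above the separated molecules at ωB97M-V/def2-TZVP//B3LYP-D3(BJ)/def2-SVP in the gas phase.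

With the low-mode treatment I take a 32.8 kcal/mol barrier in free energy (low modes after Grimme, 1 M) above the separated molecules at ωB97M-V/def2-TZVP//B3LYP-D3(BJ)/def2-SVP in the gas phase.

Now the zero. The two partners also form a complex, and that is a second starting point. From there the saddle point stands at a 26.3 kcal/mol barrier in electronic energy above the complex of the two partners at ωB97M-V/def2-TZVP//B3LYP-D3(BJ)/def2-SVP in the gas phase.

In free energy I note a 27.5 kcal/mol barrier in free energy (low modes after Grimme, 1 atm) above the complex of the two partners at ωB97M-V/def2-TZVP//B3LYP-D3(BJ)/def2-SVP in the gas phase.

I still want the gap between the two zeros, so I look at the geometry level itself. Counted from the complex of the two partners the barrier in electronic energy at B3LYP-D3(BJ)/def2-SVP in the gas phase is 8.6 kcal/mol higher than counted from the separated molecules. One caution: in a basis of this size each partner borrows the other's basis functions once the two are close, which lowers the complex and the transition state by a few kcal/mol against the separated molecules (basis-set superposition).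

Now I go to the end of the path, where the new ring stands.

The step shows a reaction energy of -58.6 kcal/mol in electronic energy between the minima at the two ends of the path at B3LYP-D3(BJ)/def2-SVP in the gas phase.

The step has a reaction energy of -48.8 kcal/mol in electronic energy between the minima at the two ends of the path at ωB97M-V/def2-TZVP//B3LYP-D3(BJ)/def2-SVP in the gas phase.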